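Let us put the step on the board: `C(#N)C(=C1N(C=C(n2c(N)c[c:6](n2)[O-:7])S1)c1ccccc1)C#N.C[CH2:8][Br:5]>>c1cc(N2C=C(n3c(N)c[c:6]([O:7][CH2:8]C)n3)SC2=C(C#N)C#N)ccc1.[Br-:5]`. We read the drawn structures atom by atom. O7 carries the formal negative charge of the substrate and sits on C6, a carbon of a five-membered ring with two adjacent nitrogens. C6 is bonded to one of those nitrogens and to a ring carbon bearing hydrogen, and the next ring carbon holds an amino group. The other ring nitrogen is bonded to a second five-membered ring, which contains sulfur and carries a phenyl group on its nitrogen and two cyano groups on an exocyclic carbon. In the bromoethane, C8 is a methylene carbon bearing a methyl group and Br5.

The step is a substitution of halide by an aryloxide.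

Two bonds are at stake: O7-C8 forms, and C8-Br5 breaks. In the product, O7 is bonded to both C6 and C8, and Br5 is a bromide ion. That leaves us with open questions. How long are O7-C8 and C8-Br5 at the saddle? What bond orders do they have there? Which partner gives up electrons? And how high does the barrier lie?

We want lengths to set beside the saddle point, and the computation shows C8-Br5 at 1.98 Å at the reactant end and O7-C8 measuring 1.45 Å in the path's last minimum. The saddle point shows lengths of 2.08 Å for O7-C8 and 2.45 Å for C8-Br5 in the transition structure.

For the next numbers, charges and Wiberg bond orders were computed with GFN2-xTB. The transition state has an O7-C8 bond order of 0.31 in the transition structure beside a C8-Br5 bond order of 0.53. What about the bond between C6 and O7, drawn single on both sides? Here we find a C6-O7 bond order of 1.35.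

Now, which partner supplies the electrons? On the board we write that the substrate has given up charge at the transition state, and that the bromoethane has taken up charge at the transition state.

That brings us to the height.

Both geometries and energies rest on a neural network potential named OrbMol v2.

For the energy, barriers count from the complex of both partners, in gas-phase free energy (Grimme's treatment of low modes, 1 atm and 298 K), if nothing else is said. This step has a 15.6 kcal/mol barrier. The path was followed from a single initial conformer. The potential was built to copy ωB97M-V in def2-TZVPD.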